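Student: Could you walk me through what happens to the three-membered ring of this molecule, bond by bond?

Tutor: Gladly, and we will take it slowly. Let us stand at the reactant end of the path and read the step as drawn: `COC(=O)C[C@@:5]1(C)[CH2:4][N:8]1[N:7]=O>>COC(=O)C[C:5](C)=[CH2:4].O=[N+:7]=[N-:8]`.

The reactant holds a three-membered ring made of C4, C5 and N8. C4 is a plain methylene. C5 is a stereocentre, and it carries a methyl group and a second methylene, which in turn bears the ester group. N8, the ring nitrogen, is also bonded to N7, and N7 is doubly bonded to oxygen: that is the nitroso group.

Now look to the right of the arrow. Two molecules stand there. One keeps the ester group and the methyl group, and in it C5 and C4 are joined by a double bond. The other is a chain of three atoms, N8, N7 and oxygen, with N7 in the middle, a formal plus charge on N7 and a formal minus charge on N8.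

The step drawn here, read from left to right, is a cheletropic loss of nitrous oxide from an N-nitrosoaziridine.

Comparing the two sides, two bonds break, C5-N8 and C4-N8, and both of them belong to the ring. The nitrogen N8 thereby leaves the carbon framework and takes N7 and the oxygen with it. C5-C4 rises to a double bond, and N8-N7 rises to a double bond as well. Nothing at the ester group changes in the drawing.

Now we turn to the calculation. What follows is electronic energy at B3LYP-D3(BJ)/def2-SVP in the gas phase wherever nothing else is named, with each barrier counted from the minimum at the reactant end of the path. Bond orders are Wiberg bond orders in the IAO basis. Keep your eye on the two ring bonds at N8: at 2% of the stretch of the path in which the bonds change the electronic energy at B3LYP-D3(BJ)/def2-SVP in the gas phase is 9.1 kcal/mol above the minimum at the reactant end of the path, with C5-N8 at 1.52 Å (bond order 0.84), C4-N8 at 1.47 Å (0.94). Remember that C5 is the ring carbon with the methyl group and the side chain, and C4 the one with two hydrogens.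

Where does the transition state lie? The transition state lies at 49% of the stretch of the path in which the bonds change. How far have the two breaking bonds come there? The two breaking bonds have made 39% of their change in bond order at the transition state, on average: by that measure (under 40% early, over 60% late) it is early; where it lies on the way, in per cent of the stretch, is another measure. And which of the two has moved on further? C5-N8 is further along than C4-N8 at the transition state.

How high is the barrier? The calculation gives a barrier of 21.7 kcal/mol in electronic energy above the minimum at the reactant end of the path at B3LYP-D3(BJ)/def2-SVP in the gas phase. Beside it stands a barrier of 25.9 kcal/mol in electronic energy above the minimum at the reactant end of the path at ωB97M-V/def2-TZVP//B3LYP-D3(BJ)/def2-SVP in the gas phase.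

Do the two bonds change together or one after the other? Along the path C4-N8 lags behind C5-N8. For each bond on its own, C5-N8 reaches half of its change at 44% of the stretch of the path in which the bonds change, and C4-N8 reaches half of its change at 69% of that stretch. Along the path the bonds change in one stage.

Look once more at C5-N8 and C4-N8: at 51% of the stretch of the path in which the bonds change the electronic energy at B3LYP-D3(BJ)/def2-SVP in the gas phase is 21.7 kcal/mol above the minimum at the reactant end of the path, with C5-N8 at 2.04 Å (bond order 0.36), C4-N8 at 1.59 Å (0.77).

The point at 51% of that stretch is not the path's end: its energy stands 49.9 kcal/mol above the minimum at the product end of the path. The step has a reaction energy in electronic energy between the minima at the two ends of the path at B3LYP-D3(BJ)/def2-SVP in the gas phase that comes to -28.2 kcal/mol.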